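`C[C:4](C)=[S+:8][O-:6].C[C:2]#[C:1]Br`

Two bonds have to be made, C4-C2 and O6-C1, and none has to be broken outright, in the reaction `C[C:4](C)=[S+:8][O-:6].C[C:2]#[C:1]Br>>C[C:4]1(C)[S:8][O:6][C:1](Br)=[C:2]1C`. Take nothing on trust: read the drawing atom by atom before any energy enters. On the left, `C[C:4](C)=[S+:8][O-:6]` has C4 carrying two methyl groups and joined by a double bond to S8, and S8 is joined to O6. S8 bears a formal positive charge, O6 a formal negative one. Its partner `C[C:2]#[C:1]Br` has C2 carrying a methyl group and C1 carrying the bromine, with a triple bond C2-C1 between them. On the right, `C[C:2]1=[C:1](Br)[O:6][S:8][C:4]1(C)C` has a ring of five atoms: C4, S8, O6, C1 and C2. C4 meets C2 and O6 meets C1, so the ring closes on two sides. C4-S8 drops to a single bond in that ring, and C2-C1 is drawn there as a double bond. S8 keeps its two neighbours, C4 and O6, and the formal charges are gone. C1 keeps the bromine, C2 its methyl group and C4 both of its methyl groups.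

As drawn, from left to right, this step is a 1,3-dipolar cycloaddition of a sulfine (a thiocarbonyl oxide) to an alkyne.

Now the terms of every number: barriers are counted from the complex of the two partners; unless something else is named they are given in electronic energy, in the gas phase, at B3LYP-D3(BJ)/def2-SVP. Likewise, charges are IAO charges and bond orders are Wiberg bond orders in the IAO basis.

Look at C4-C2 and O6-C1 near the start of the stretch in which the bonds change: how long are they, and at what energy? 3% into the stretch of the path in which the bonds change, the electronic energy at B3LYP-D3(BJ)/def2-SVP in the gas phase stands at 13.6 kcal/mol above the complex of the two partners; C4-C2 is 2.72 Å long (bond order 0.05), O6-C1 is 2.48 Å long (0.07). C4 and O6 are the atoms to watch on the sulfine side, C2 and C1 on the alkyne side.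

Where does the transition state lie? The transition state comes at 37% of the stretch of the path in which the bonds change. Judged by how far the bond changes have come, the transition state is early. Along the path the bonds change in one stage.

How high does the transition state stand? The calculation gives a barrier of 22.3 kcal/mol in electronic energy above the complex of the two partners at B3LYP-D3(BJ)/def2-SVP in the gas phase. Beside it stands a barrier of 29.8 kcal/mol in electronic energy above the complex of the two partners at ωB97M-V/def2-TZVP//B3LYP-D3(BJ)/def2-SVP in the gas phase.

Back to C4-C2 and O6-C1: what do they measure at the next point of the path? 76% into the stretch of the path in which the bonds change, the electronic energy at B3LYP-D3(BJ)/def2-SVP in the gas phase stands at 6.0 kcal/mol below the complex of the two partners; C4-C2 is 1.93 Å long (bond order 0.76), O6-C1 is 1.63 Å long (0.83). Careful: the point at 76% of that stretch is not the path's end: its energy stands 48.7 kcal/mol above the minimum at the product end of the path. The whole path carries a reaction energy of -54.7 kcal/mol in electronic energy between the minima at the two ends of the path at B3LYP-D3(BJ)/def2-SVP in the gas phase. Oxidised sulfur needs a larger basis than def2-SVP. On the same geometries the more reliable ωB97M-V/def2-TZVP gives this step a reaction energy of -46.8 kcal/mol.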